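Start with the drawing: `COC(=O)C[N+:5](=[CH2:9])[O-:1].C/[CH:6]=[CH:3]\CC#N>>COC(=O)C[N:5]1[CH2:9][C@H:6](C)[C@H:3](CC#N)[O:1]1`. The nitrone carbon C9 carries two hydrogens, and O1 sits on N5. The alkene carbons are C6, with a methyl group, and C3, with a cyanomethyl group. C9-C6 forms and O1-C3 forms, closing a ring of five atoms. In this member the group on N5 is (methoxycarbonyl)methyl, its ester set one methylene away from the nitrogen. The other member uses the nitrone `[CH2:9]=[N+:5]([O-:1])c1ccccc1`, with a phenyl ring in that place, and the alkene `C/C=C\CC#N` stays the same. The change therefore sits on N5, next to both atoms of the dipole that take a new bond, O1 and C9.

The forecaster reasoned that a phenyl ring right on nitrogen would conjugate with the nitrone and stabilise the reactant. It reasoned that this conjugation would be partly lost at the transition state. The forecaster expected the methylene to insulate the ester and leave the nitrone its full donor ability. The forecaster concluded that the (methoxycarbonyl)methyl member would have the lower barrier by a clear gap.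

Energies are given in electronic energy at ωB97M-V/def2-TZVP//B3LYP-D3(BJ)/def2-SVP in the gas phase and a barrier is counted from the separated molecules, unless something else is named. Each member's transition state is the endo one; the exo paths are not compared here. Now the order of the two barriers. The blind forecast that the (methoxycarbonyl)methyl member would have the lower barrier does not hold: the barrier in electronic energy above the separated molecules at ωB97M-V/def2-TZVP//B3LYP-D3(BJ)/def2-SVP in the gas phase for the phenyl member, 9.6 kcal/mol, is lower than that for the (methoxycarbonyl)methyl member, 12.7 kcal/mol. As for the size of the gap, the blind forecast of 2.0 kcal/mol for the gap by which the (methoxycarbonyl)methyl member would lie below the other, both barriers taken in electronic energy above the separated molecules at ωB97M-V/def2-TZVP//B3LYP-D3(BJ)/def2-SVP in the gas phase, came out 5.1 kcal/mol too large. Set side by side in the calculation, the barrier in electronic energy above the separated molecules at ωB97M-V/def2-TZVP//B3LYP-D3(BJ)/def2-SVP in the gas phase of the (methoxycarbonyl)methyl member lies 3.1 kcal/mol above that of the phenyl member.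

Now to each transition state, beginning at the carbon end of the dipole. For C9-C6, the carbon-carbon bond being made, C9-C6 at the transition state of the (methoxycarbonyl)methyl member, 2.10 Å, is shorter than that bond at the transition state of the phenyl member, 2.17 Å. Then comes the bond to oxygen: O1-C3 at the transition state of the (methoxycarbonyl)methyl member, 2.15 Å, is shorter than that bond at the transition state of the phenyl member, 2.22 Å.

Bond orders are Wiberg bond orders in the IAO basis, at B3LYP-D3(BJ)/def2-SVP. How far have the new bonds come? The two forming bonds have made 35% of their change in bond order on average at the transition state of the phenyl member, and the transition state of the phenyl member is early. The two forming bonds have made 40% of their change in bond order on average at the transition state of the (methoxycarbonyl)methyl member, and the transition state of the (methoxycarbonyl)methyl member is central. On how evenly the two new bonds change, the synchronicity at the transition state of the phenyl member, 0.88, and that at the transition state of the (methoxycarbonyl)methyl member, 0.89, are about the same.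

At the far end of the step, with the ring closed, the reaction energy in electronic energy between the separate, relaxed molecules of the two sides at ωB97M-V/def2-TZVP//B3LYP-D3(BJ)/def2-SVP in the gas phase for the phenyl member, -40.2 kcal/mol, is lower than that for the (methoxycarbonyl)methyl member, -38.7 kcal/mol. The geometry level has its own pair of barriers: the barrier in electronic energy above the separated molecules at B3LYP-D3(BJ)/def2-SVP in the gas phase for the phenyl member, 3.0 kcal/mol, is lower than that for the (methoxycarbonyl)methyl member, 4.2 kcal/mol.

Does the O1-C3 distance at the transition state go along with the barrier in this pair?

In this pair the lower barrier in electronic energy above the separated molecules at ωB97M-V/def2-TZVP//B3LYP-D3(BJ)/def2-SVP in the gas phase goes with the longer O1-C3 distance at the transition state.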